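Two bonds have to be made and none has to be broken outright in `Brc1ccc([C:1]#[N+:8][CH2-:7])cc1.c1coc([C:6]#[N:4])n1>>Brc1ccc([C:1]2=[N:8][CH2:7][N:4]=[C:6]2c2ncco2)cc1`: C1-C6 and C7-N4. Read the left side atom by atom. C1 carries the bromophenyl ring and is triple-bonded to N8, which holds the formal positive charge. N8 is joined to the methylene end C7, which holds the formal negative charge. The second partner is a five-membered ring with one oxygen and one nitrogen in it, and the cyano group stands on the ring carbon between those two. C6 is the cyano carbon and N4 the cyano nitrogen. So C1 ends up bonded to C6, and C7 ends up bonded to N4. On the right, the drawing shows a new five-membered ring with two nitrogens in it, carrying the bromophenyl group on one carbon and the oxygen-containing ring on another. C6-N4 and C1-N8 are each drawn triple on the left and double on the right.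

As drawn, from left to right, this step is a 1,3-dipolar cycloaddition of a nitrile ylide to a cyano group.

Two things matter to anyone planning this step: what it costs to reach the top, and where on the way the top stands. Unless something else is named, barriers are counted from the complex of the two partners and given in electronic energy, in the gas phase, at B3LYP-D3(BJ)/def2-SVP. Throughout, by bond order is meant the Wiberg bond order in the IAO basis. The path runs in one stage.

The pairs to watch are C1 with C6 and C7 with N4, the atoms that have to end up joined. The point at 1% of the stretch of the path in which the bonds change has an electronic energy at B3LYP-D3(BJ)/def2-SVP in the gas phase of 5.9 kcal/mol above the complex of the two partners, with 2.64 Å for C1-C6 (bond order 0.06), 2.86 Å for C7-N4 (0.05).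

Where does the transition state lie? The transition state lies at 39% of the stretch of the path in which the bonds change. How high does the climb go? The climb comes out as a barrier of 10.6 kcal/mol in electronic energy above the complex of the two partners at B3LYP-D3(BJ)/def2-SVP in the gas phase. Right beside it stands a barrier of 10.9 kcal/mol in electronic energy above the complex of the two partners at ωB97M-V/def2-TZVP//B3LYP-D3(BJ)/def2-SVP in the gas phase. How far have the two forming bonds come at the transition state? Early or late is judged here by the bond orders: on average the two forming bonds have come 23% of their way at the transition state (early under 40%, late over 60%), which makes it early; the place on the way, in per cent of the stretch, is a second measure.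

Past the top, C1 with C6 and C7 with N4 are again the pairs to read. The point at 50% of the stretch of the path in which the bonds change has an electronic energy at B3LYP-D3(BJ)/def2-SVP in the gas phase of 9.0 kcal/mol above the complex of the two partners, with 2.10 Å for C1-C6 (bond order 0.41), 2.26 Å for C7-N4 (0.35). The path goes on beyond the point at 50% of that stretch: the energy there is still 63.0 kcal/mol above the minimum at the product end of the path. For the whole step, the calculation finds a -54.0 kcal/mol reaction energy in electronic energy between the minima at the two ends of the path at B3LYP-D3(BJ)/def2-SVP in the gas phase.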